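`CCO[C:5](=O)[O:7]/[C:2](C)=[CH:9]\[C:8](CC)=[O:1]>>CCO[C:5](=O)[O:1]/[C:8](CC)=[CH:9]\[C:2](C)=[O:7]`

`CC[C:8](=[O:1])/[CH:9]=[C:2](/C)[O:7][C:5](=O)OC>>CC/[C:8]([O:1][C:5](=O)OC)=[CH:9]/[C:2](C)=[O:7]`

Each of the two reactions drawn here, read from left to right, is a 1,5-shift of an acyl group between the two oxygens of an enol ester of a 1,3-dicarbonyl compound.

The one change between the two structures is the group on C5: the ethoxy member, drawn first, has an ethoxy group there, and the methoxy member has a methoxy group. Every other atom is drawn alike in both. Each starting material is a carbonate of an enol, built on a six-carbon chain. C5 is the carbonate carbon, and it holds a carbonyl oxygen, the varied group and O7. O7 sits on C2, which carries a methyl group and is double-bonded to C9. C9 bears one hydrogen and links to C8, a ketone carbon with an ethyl group and the carbonyl oxygen O1. In both reactions O1-C5 forms and O7-C5 breaks. C8-C9 rises to a double bond, and so does C2-O7. O1-C8 drops to a single bond, and so does C9-C2. The varied group sits directly on C5, the atom at which one carbon-oxygen bond forms and another breaks, and it stays on C5 in the product. Each product is an isomer of its reactant: the carbonate is now carried by the ethyl-bearing end of the chain, and the methyl-bearing end is a ketone.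

For either member a barrier is the height above the reactant at its lowest located minimum; the energies in both media rest on the geometries optimised in the gas phase; electronic energy and the level B3LYP-D3(BJ)/def2-SVP apply to every barrier here; gaps of 1.0 kcal/mol or less are left uncalled.

In the gas phase one finds a barrier of 18.6 kcal/mol for the ethoxy member and of 17.1 kcal/mol for the methoxy member; between the two lies a gap of 1.5 kcal/mol, the methoxy member being the lower.

In a conductor-like polarizable continuum model of acetonitrile the barrier is 18.1 kcal/mol for the ethoxy member and 16.7 kcal/mol for the methoxy member; the methoxy member's is the lower by 1.4 kcal/mol.

With the change of medium the ethoxy member's barrier moves by -0.5 kcal/mol and the methoxy member's by -0.4 kcal/mol; taken as the methoxy member's barrier less the ethoxy member's, the gap is -1.5 kcal/mol in the gas phase and -1.4 kcal/mol in the conductor-like model of acetonitrile, a move of 0.1 kcal/mol.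

Across 311 counted pairs of 235 reactions in this class, 0.5 kcal/mol is the median size of a barrier's move and 0.3 kcal/mol that of a gap's; eight of ten gaps move by 0.8 kcal/mol or less; counted over the 175 pairs whose gap is called in the gas phase: the same order in the conductor-like model of acetonitrile in 149, the other order in none, too close to call in 26; this pair is one of those counted.

If a further pair of this class is in question, the gap in the gas phase stands for the gap in the conductor-like model of acetonitrile, give or take 0.8 kcal/mol in eight cases of ten; a barrier by itself moves by 0.5 kcal/mol in the median, more than a gap (0.3 kcal/mol) but less than twice as far; the 0.8 kcal/mol comes from the spread of the gaps' moves and says nothing of the error of the continuum model.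

With 0.1 kcal/mol, the move of this pair's gap lies within the allowance of 0.8 kcal/mol; the order of the two holds, with the methoxy member the lower in the gas phase as in the conductor-like model of acetonitrile.

How often such an estimate holds was counted on some computed cases of the class; for further cases it may hold less often.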